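Start with what the drawing itself shows: `CO[c:9]1nc[cH:8][n:6][n:3]1.COC(C)(C)[C:7]#[CH:4]>>COC(C)(C)[c:7]1[cH:8]cn[c:9](OC)[cH:4]1.[N:6]#[N:3]`. Of the two molecules, partner A is `CO[c:9]1nc[cH:8][n:6][n:3]1`, which bears N3, N6, C8 and C9, and partner B is `[CH:4]#[C:7]C(C)(C)OC`, which bears C4 and C7. In the six-membered ring of partner A, C9 carries a methoxy group and sits between N3 and a further ring nitrogen. C8 carries only hydrogen and sits between N6 and a ring carbon that also bears hydrogen. N3 and N6 are bonded to each other. In partner B, a triple bond joins C4 and C7. C4 bears hydrogen, and C7 bears a carbon that holds two methyl groups and a methoxy group. Two bonds form, C9-C4 and C8-C7. Two bonds break, C9-N3 and N6-C8, and N3 and N6 leave as dinitrogen.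

As drawn, from left to right, this step is a Diels-Alder reaction of a triazine or pyridazine with an alkyne in which dinitrogen leaves in the same kinetic step. From the saddle point the path followed at this level leads down to the aromatic ring and dinitrogen and passes the bicyclic adduct's geometry without stopping at a minimum.

That leaves several things to establish. With a methoxy group on C9 and hydrogen on C8, does one new bond run ahead of the other? Do the ring bonds to nitrogen go at once, or do they wait? Here bond orders are Wiberg bond orders in the IAO basis and charges are IAO charges, at B3LYP-D3(BJ)/def2-SVP.

Begin with the geometry. The saddle point has lengths of 2.14 Å for C9-C4 and 2.12 Å for C8-C7 and 1.39 Å for C9-N3 and 1.39 Å for N6-C8 at the transition state. For comparison, the path begins with a C9-N3 distance of 1.34 Å at the reactant end of the path and an N6-C8 distance of 1.34 Å. What of the two new bonds? The bond order of C9-C4 at the transition state, 0.34, and that of C8-C7, 0.37, are about the same, and C8-C7 and C9-C4 are about equally far along at the transition state. Along the path C8-C7 and C9-C4 change together. And the two bonds to nitrogen? C9-N3 has made 14% of its change in bond order at the transition state, and N6-C8 has made 16% of its change in bond order. Along the path N6-C8 and C9-N3 change together. Do the carbon-carbon bonds and the bonds to nitrogen belong to one movement? Along the path C9-C4 changes before C9-N3, and along the path C8-C7 changes before N6-C8. The path runs in two stages through a single transition state, with no minimum between them.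

Where on the path does the saddle point lie? On average the four forming and breaking bonds stand at 21% of their change in bond order at the transition state, and this is an early transition state.

Which partner gives electrons on the way there? Partner B has given up 0.03 e of charge at the transition state, and partner A has taken up 0.03 e of charge at the transition state. The frontier orbitals point the same way: the gap from the HOMO of partner B to the LUMO of partner A at B3LYP-D3(BJ)/def2-SVP, 5.1 eV, is smaller than the gap from the HOMO of partner A to the LUMO of partner B at B3LYP-D3(BJ)/def2-SVP, 7.3 eV.

Now the height of the step. Unless something else is named, barriers are counted from the complex of the two partners and given in electronic energy, in the gas phase, at PBE0-D3(BJ)/def2-SVP//B3LYP-D3(BJ)/def2-SVP. The calculation arrives at a barrier that comes to 23.6 kcal/mol above the complex of the two partners, in electronic energy at PBE0-D3(BJ)/def2-SVP//B3LYP-D3(BJ)/def2-SVP in the gas phase. What does it cost to bend each partner into shape, and what is paid back? The 24.0 kcal/mol of electronic energy to distort partner A, the 14.2 kcal/mol of electronic energy to distort partner B and the electronic interaction energy of -19.2 kcal/mol between them add up to the barrier of 19.0 kcal/mol in electronic energy above the separated molecules at B3LYP-D3(BJ)/def2-SVP in the gas phase. Where, finally, does the step end? The two ends of the path are separated by a -96.3 kcal/mol reaction energy between the minima at the two ends of the path, in electronic energy at PBE0-D3(BJ)/def2-SVP//B3LYP-D3(BJ)/def2-SVP in the gas phase.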